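`CO[C:8]([O:1][CH2:7][C:6](c1ccccc1)=[CH2:3])=[S:9]>>CO[C:8](=[O:1])[S:9][CH2:3][C:6](c1ccccc1)=[CH2:7]`

`CO[C:8]([O:1][CH2:7][C:6](O[Si](C)(C)C)=[CH2:3])=[S:9]>>CO[C:8](=[O:1])[S:9][CH2:3][C:6](O[Si](C)(C)C)=[CH2:7]`

The two reactions shown share their class: either one, taken from left to right as drawn, is a [3,3] rearrangement of an O-allylic thiono compound to the S-allylic thiolo compound, drawn as one step.

The phenyl member and the trimethylsiloxy member share one frame: C8 carries a methoxy group, O1 and S9, and a chain of three carbons runs C7, C6, C3. On the left-hand side of each reaction, S9 is the terminal thione sulfur, O1 joins C8 to C7, and C3 is a terminal methylene end. On the right-hand side, O1 is the terminal carbonyl oxygen, S9 joins C8 to C3, and C7 is the terminal methylene end. The right-hand side has S9-C3 as a new bond, and O1-C7 is lost. C8-O1 rises to a double bond, S9-C8 drops to a single bond, C7-C6 rises to a double bond, and C6-C3 drops to a single bond. The one group that is changed stands on C6: phenyl, bonded through a ring carbon, in the phenyl member, and trimethylsiloxy, bonded through its oxygen, in the trimethylsiloxy member. On both sides of each reaction it sits on an atom whose bonds to C7 and C3 change, and next to C3 and C7, the carbons that carry the bond formed and the bond broken.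

Which member has the lower, that is the more negative, reaction energy is said only for differences above 1.0 kcal/mol; structures are not part of the comparison: reactants and products are the gas-phase ones in both media; a reaction energy is, for both members, the difference between the reactant and the product, each at its lowest located minimum, left-hand side subtracted from right-hand side; only the medium changes; the reaction energies stay electronic and at B3LYP-D3(BJ)/def2-SVP. In the gas phase, -15.0 kcal/mol is computed as the reaction energy of the phenyl member, -17.1 kcal/mol as that of the trimethylsiloxy member; the two differ by 2.1 kcal/mol, with the trimethylsiloxy member the lower. The phenyl member has a reaction energy of -14.4 kcal/mol in a conductor-like polarizable continuum model of acetonitrile, the trimethylsiloxy member one of -16.1 kcal/mol; the two differ by 1.7 kcal/mol, with the trimethylsiloxy member the lower. The difference, the trimethylsiloxy member's reaction energy less the phenyl member's, is what a formal exchange would cost or give: the trimethylsiloxy member's reaction forwards together with the phenyl member's backwards. Between the gas phase and the conductor-like model of acetonitrile the shifts in reaction energy are +0.6 kcal/mol for the phenyl member, +1.0 kcal/mol for the trimethylsiloxy member; the difference reads -2.1 kcal/mol in the gas phase and -1.7 kcal/mol in the conductor-like model of acetonitrile and so changes by 0.4 kcal/mol. In this class, where 143 pairs of 121 reactions are counted, by size, reaction energies shift by 0.4 kcal/mol in the median and differences change by 0.3 kcal/mol; eight in ten differences change by no more than 0.6 kcal/mol; of 64 pairs with a lower member in the gas phase, that member is still the lower in the conductor-like model of acetonitrile in 52, the other one in none, and the call is too close in 12; this pair is part of that count. If a further pair from the class is to be judged, take the difference as it stands in the gas phase and use that value in the conductor-like model of acetonitrile: eight pairs out of ten stay within 0.6 kcal/mol; the ranking is kept in 52 of 64 ranked pairs; single reaction energies are shifted more, but less than twice as much: 0.4 kcal/mol against 0.3 kcal/mol in the median; whether the continuum model is right in itself, these counts do not say. Held against that rule, this pair's difference changes by 0.4 kcal/mol, within the rule's 0.6 kcal/mol; and the trimethylsiloxy member keeps the lower reaction energy from the gas phase to the conductor-like model of acetonitrile.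

How often such an estimate holds was counted on some computed cases of the class; for further cases it may hold less often.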